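`CC(C)[C:1]#[N+:7][O-:2].CC[C:6]#[C:5]C>>CC[c:6]1[c:1](C(C)C)[n:7][o:2][c:5]1C`

`CC(C)[C:1]#[N+:7][O-:2].CS[C:6]#[C:5]C>>CS[c:6]1[c:1](C(C)C)[n:7][o:2][c:5]1C`

Read from left to right, both reactions drawn here are of one class: each is a 1,3-dipolar cycloaddition of a nitrile oxide to an alkyne.

Same dipole in both: the ethyl member and the methylthio member start from one nitrile oxide, with an isopropyl group on C1 and the chain C1, N7, O2, formal plus on N7 and formal minus on O2. The other constant is C5, an alkyne carbon that carries a methyl group in both partners. The alkyne triple bond is C6-C5, and its two ends bear different groups.

Two bonds form, alike in both reactions: C1-C6 and O2-C5. Nothing is drawn as breaking. C1-N7 is drawn triple in the nitrile oxide and double in the ring, and C6-C5 is drawn triple in the alkyne and double in the ring. The new ring has five atoms: O2, N7, C1, C6, C5.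

The one change is the group on C6. The ethyl member has an ethyl group there, attached through carbon; the methylthio member has a methylthio group, attached through sulfur. Either way the group sits directly on a reacting atom, the alkyne carbon that gains the C1-C6 bond.

The products are isoxazoles, with isopropyl on C1, methyl on C5, and ethyl or methylthio on C6.

Both levels use one set of geometries, optimised at B3LYP-D3(BJ)/def2-SVP; a gap is called only where it is larger than 1.0 kcal/mol; for either member a barrier is the height above the separated molecules; the barriers are given in electronic energy, in the gas phase.

For the ethyl member the barrier at B3LYP-D3(BJ)/def2-SVP is 12.1 kcal/mol, for the methylthio member it is 8.9 kcal/mol: the two lie 3.2 kcal/mol apart, and the methylthio member has the lower barrier.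

At B3LYP-D3(BJ)/def2-TZVP, the ethyl member has a barrier of 14.8 kcal/mol and the methylthio member one of 11.9 kcal/mol; the methylthio member's is the lower by 2.9 kcal/mol.

The ethyl member's barrier moves by +2.7 kcal/mol from B3LYP-D3(BJ)/def2-SVP to B3LYP-D3(BJ)/def2-TZVP, the methylthio member's by +3.0 kcal/mol; the gap, the methylthio member's barrier less the ethyl member's, goes from -3.2 kcal/mol to -2.9 kcal/mol: a move of 0.3 kcal/mol.

Across 182 counted pairs of 139 reactions in this class, 2.6 kcal/mol is the median size of a barrier's move and 0.3 kcal/mol that of a gap's; eight of ten gaps move by 0.8 kcal/mol or less; 99 of the pairs have a gap that is called at B3LYP-D3(BJ)/def2-SVP: at B3LYP-D3(BJ)/def2-TZVP the order is kept in 88 of these, turned round in none and too close to call in 11; the count takes in this pair too.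

When a further pair of the class is taken up, what the gap is at B3LYP-D3(BJ)/def2-SVP serves as the estimate at B3LYP-D3(BJ)/def2-TZVP, and eight of ten stay within 0.8 kcal/mol of that; a barrier by itself moves by 2.6 kcal/mol in the median, at least twice as far as a gap (0.3 kcal/mol); these numbers leave aside how near either level comes to the truth.

Here the gap moves by 0.3 kcal/mol, which is within the allowance of 0.8 kcal/mol; the pair's order holds: the methylthio member has the lower barrier at B3LYP-D3(BJ)/def2-SVP and at B3LYP-D3(BJ)/def2-TZVP.

How often such an estimate holds was counted on some computed cases of the class; for further cases it may hold less often.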